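`C=C[N:8]=[N+:4]=[N-:2].FC(F)(F)C[C:7]#[CH:5]>>C=C[n:8]1[n:4][n:2][cH:5][c:7]1CC(F)(F)F`

`C=C[N:8]=[N+:4]=[N-:2].CCOC(=O)C[C:7]#[CH:5]>>C=C[n:8]1[n:4][n:2][cH:5][c:7]1CC(=O)OCC`

As drawn, from left to right, either reaction is a 1,3-dipolar cycloaddition of an azide to an alkyne.

Same in both: the azide partner, vinyl azide, a chain of three nitrogens, N8, N4 and N2, with a vinyl group on N8. Formally N4 carries the positive charge and N2 the negative one. Same too: the alkyne end, a terminal triple bond between C7 and C5, where C5 carries a hydrogen and C7 carries a methylene carbon. Two bonds form in each reaction, N8-C7 and N2-C5, and none breaks as drawn. The two end nitrogens of the azide join the two alkyne carbons, and a ring closes. The one change in the drawing lies in the alkyne partner. The trifluoromethyl member has a trifluoromethyl group on the methylene carbon; the ethoxycarbonyl member has an ethyl ester group there, joined through its carbonyl carbon. In both members that group stands on no reacting atom and next to none: the methylene carbon lies between it and C7. Each product is a triazole, a five-membered ring of N8, N4, N2, C5 and C7, with the vinyl group still on N8, a hydrogen on C5, and on C7 the methylene carbon bearing the member's group.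

All barriers here are electronic energies in the gas phase; both members' barriers are counted from the separated molecules; no lower barrier is named where the two lie within 1.0 kcal/mol; each structure is the one optimised at B3LYP-D3(BJ)/def2-SVP, whatever the level of its energy.

For the trifluoromethyl member the barrier at B3LYP-D3(BJ)/def2-SVP is 13.9 kcal/mol, for the ethoxycarbonyl member it is 10.6 kcal/mol: the ethoxycarbonyl member has the lower barrier, by 3.3 kcal/mol.

At B3LYP-D3(BJ)/def2-TZVP one finds a barrier of 17.6 kcal/mol for the trifluoromethyl member and of 15.1 kcal/mol for the ethoxycarbonyl member, a gap of 2.5 kcal/mol with the ethoxycarbonyl member as the lower.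

The trifluoromethyl member's barrier moves by +3.7 kcal/mol from B3LYP-D3(BJ)/def2-SVP to B3LYP-D3(BJ)/def2-TZVP, the ethoxycarbonyl member's by +4.5 kcal/mol; the ethoxycarbonyl member's barrier less the trifluoromethyl member's makes a gap of -3.3 kcal/mol before the change and of -2.5 kcal/mol after, a move of 0.8 kcal/mol.

Across 420 counted pairs of 327 reactions in this class, the median size of a barrier's move is 3.9 kcal/mol, that of a gap's move 0.3 kcal/mol; 0.7 kcal/mol or less is the move of eight gaps in ten; where the gap is called at B3LYP-D3(BJ)/def2-SVP, in 226 pairs, the order holds at B3LYP-D3(BJ)/def2-TZVP in 183, turns in 1 and is too close to call in 42; this pair is among those counted.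

When a further pair of the class is taken up, the gap at B3LYP-D3(BJ)/def2-TZVP is usually found within 0.7 kcal/mol of the gap at B3LYP-D3(BJ)/def2-SVP; a single barrier is another matter: its median move, 3.9 kcal/mol, is at least twice the gap's, 0.3 kcal/mol; the 0.7 kcal/mol comes from the spread of the gaps' moves and says nothing of the error of either level.

The gap of this pair moves by 0.8 kcal/mol, which lies beyond the 0.7 kcal/mol that covers eight cases of ten; the order of the two holds, with the ethoxycarbonyl member the lower at B3LYP-D3(BJ)/def2-SVP as at B3LYP-D3(BJ)/def2-TZVP.

How often such an estimate holds was counted on some computed cases of the class; for further cases it may hold less often.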